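Start with the groups that sit on the reacting atoms in `C[S@@:8](=O)[O:4][CH2:3][C:7]#[C:6]c1ccc(C#N)cc1>>C[S@@:8](=O)(=[O:4])[C:6](c1ccc(C#N)cc1)=[C:7]=[CH2:3]`. As drawn, from left to right, this step is a [2,3] rearrangement of a propargyl sulfinate to an allenyl sulfone.

What does the left side hold? S8 is a sulfinate sulfur: it carries a methyl group, an oxo oxygen and O4. O4 links S8 to C3, a methylene carbon, and C3 is joined to the alkyne carbon C7. At the other end of the triple bond, C6 bears a benzene ring with a cyano group in the para position.

And the right side? S8 is now a sulfone sulfur, with its methyl group, two oxygens and a bond to C6. The chain of C6, C7 and C3 is an allene. C6 carries the sulfonyl group and the cyanophenyl ring, and C3 is a methylene end.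

Which bonds change? One bond forms and one breaks. C6-S8 forms, a new bond from sulfur to the ring-bearing alkyne carbon. C3-O4 breaks. O4-S8 rises to a double bond, and C7-C3 rises to a double bond as well. C6-C7 is a triple bond on the left and a double bond on the right.

What shape do the reacting atoms take at the saddle point? There, S8, O4, C3, C7 and C6 form a ring of five atoms.

The barriers told here are electronic energies, all at B3LYP-D3(BJ)/def2-SVP; the geometries are those optimised in the gas phase, and a solvent model enters by single-point energies on them; barriers are heights above the reactant at its lowest located minimum. For this step a barrier of 33.0 kcal/mol in the gas phase stands beside one of 30.2 kcal/mol in a conductor-like polarizable continuum model of acetonitrile; the shift with the change of medium is -2.8 kcal/mol. Taking the 79 counted steps of the class together, eight of ten shifts lie from -3.1 kcal/mol to -1.3 kcal/mol, around a median of -1.9 kcal/mol; this step, itself counted, lies within that span. With a further step of the class in view, take 1.9 kcal/mol off the value in the gas phase, and the result estimates that step's barrier in the conductor-like model of acetonitrile, plus or minus 1.2 kcal/mol (so far does the span reach from its median); that margin is on the change of medium alone; at 1.2 kcal/mol the margin is over half of the median's 1.9 kcal/mol: the rule says which way the barrier shifts rather than how far. Taking this step as the case, 33.0 kcal/mol less 1.9 kcal/mol is 31.1 kcal/mol; the barrier computed in the conductor-like model of acetonitrile is 30.2 kcal/mol, so that 0.9 kcal/mol lies between the two, inside the margin; the barrier in the gas phase, left as it is, lies 2.8 kcal/mol from the value computed in the conductor-like model of acetonitrile. Oxidised sulfur needs a larger basis than def2-SVP. B3LYP-D3(BJ)/def2-SVP puts this step's gas-phase barrier too high: on the same geometries ωB97M-V/def2-TZVP gives 27.4 kcal/mol.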